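`C[C:5](=[CH:6]/N)/[C:9](N)=[CH:7]\C`

Look at the bonds before anything else. C9-C6 forms and C5-C7 forms. C9-C7 drops to a single bond, and C5-C6 drops to a single bond as well. That is the whole list of changes, so you can already draw the product yourself.

Start from the open chain, `C[C:5](=[CH:6]/N)/[C:9](N)=[CH:7]\C`. C5 carries a methyl group and is joined to C9, which carries an amino group. C6 holds the other amino group, and C7 holds the other methyl group. Now close the two new bonds and you arrive at `C[C@:5]12[C@H:6](N)[C@@:9]1(N)[C@H:7]2C`. What does that give you? Two three-membered rings that share the C5-C9 bond: C5, C6 and C9 make one, C5, C9 and C7 make the other. Written as one line, the step is `C[C:5](=[CH:6]/N)/[C:9](N)=[CH:7]\C>>C[C@:5]12[C@H:6](N)[C@@:9]1(N)[C@H:7]2C`.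

And at the saddle point? There the reacting atoms C5, C6, C9 and C7 form a ring of four atoms. The saddle point and the minima on both sides of it were optimised at B3LYP-D3(BJ)/def2-SVP in the gas phase; every other level you will hear about today is a single point on those structures.

So here are the questions for you. How high is the barrier for this closure? And how does the number depend on the level that you choose to quote? Before any energy, the convention: what follows is electronic energy at B3LYP-D3(BJ)/def2-SVP in the gas phase wherever nothing else is named, with each barrier counted from the minimum at the reactant end of the path.

Take the dispersion term to begin with: at B3LYP-D3(BJ)/def2-SVP, in electronic energy, the D3(BJ) dispersion term moves the barrier, counted from the minimum at the reactant end of the path, by 0.0 kcal/mol, which counts as about the same.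

Next comes a change of both the functional and the basis set: in electronic energy in the gas phase, the change from B3LYP-D3(BJ)/def2-SVP to M06-2X/def2-TZVP//B3LYP-D3(BJ)/def2-SVP moves the barrier, counted from the minimum at the reactant end of the path, by 1.0 kcal/mol, which counts as about the same.

What about the remaining level? For that one, in electronic energy in the gas phase, the change from B3LYP-D3(BJ)/def2-SVP to ωB97M-V/def2-TZVP//B3LYP-D3(BJ)/def2-SVP moves the barrier, counted from the minimum at the reactant end of the path, by 0.0 kcal/mol, which counts as about the same.

Now you are ready for the barriers themselves, in the same order of levels: with the saddle point and the minima on both sides kept as optimised at B3LYP-D3(BJ)/def2-SVP, the barrier in electronic energy above the minimum at the reactant end of the path in the gas phase comes to 77.1 kcal/mol at B3LYP-D3(BJ)/def2-SVP, 77.2 kcal/mol at B3LYP/def2-SVP, 76.2 kcal/mol at M06-2X/def2-TZVP and 77.2 kcal/mol at ωB97M-V/def2-TZVP.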